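A: The drawn structures are these: `CC1=C([C@@H](Cc2ccc(C(C)C)cc2)[OH:8])C(C)(C)CCC1.CC(C)[C:7](=O)[n+:9]1ccc(N2CCCC2)cc1.CC(C)[C:4](=O)[O-:2]>>CC1=C([C@@H](Cc2ccc(C(C)C)cc2)[O:8][C:7](=O)C(C)C)C(C)(C)CCC1.CC(C)[C:4](=O)[OH:2].c1c[n:9]ccc1N1CCCC1`.

B: What sits on the left?

A: The substrate bears a hydroxyl group, O8 with H8. In the isobutyryl pyrrolidinopyridinium the carbonyl carbon C7 is bonded to the ring nitrogen N9, and N9 carries the positive charge. The isobutyrate has its negative charge on O2, one of the two oxygens on C4.

B: And on the right?

A: An ester with O8 bonded to C7, the acid with the former H8 on O2, and the neutral pyrrolidinopyridine with N9 parted from the acyl group. O8-C7 forms and H8-O2 forms, while C7-N9 breaks and O8-H8 breaks. The drawing shows an acyl transfer from an acyl pyridinium ion to an alcohol, with a carboxylate taking the proton.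

B: What did the forecaster make of the barrier?

A: The forecaster had the structures, the changing bonds, the method and what was asked, but no number. The forecaster reasoned that attack on C7 and loss of H8 must go together in the gas phase. The forecaster pictured the reactants as a tight ion pair. Partly loosening that contact at the saddle point should cost energy. The forecaster argued that the pyrrolidino group should make the acyl pyridinium less electrophilic and the pyridine a poorer leaving group. The forecaster thought that the isopropyl group on C7 and the hindered alcohol would impede the approach. The forecaster concluded that charge neutralisation in forming the products should be a strong driving force against these costs.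

B: And what did the forecaster reason about the proton?

A: The forecaster reasoned that a lone carboxylate would be a weaker base in the gas phase than an alkoxide, but that bonding of O8 to C7 should make the hydroxyl much more acidic. The forecaster expected H8 to sit nearer O2 than O8 at the saddle point. The forecaster thought that a short distance between O8 and O2 would favour a shared proton.

B: Now the calculation.

A: Both geometries and energies were computed with OrbMol v2, a neural network potential. The potential mimics ωB97M-V/def2-TZVPD. Electronic energies were corrected by a small network trained on related steps at the potential's target DFT level. The measure is gas-phase electronic energy, from the reactant-side minimum; at the reactant end the molecules lie together as a single complex.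

B: How large is the barrier?

A: The calculation yields a barrier that comes to 17.9 kcal/mol. The blind forecast of 13.0 kcal/mol for the barrier proved 4.9 kcal/mol too low. Just one starting conformer and arrangement of the partners was followed.

B: What separates the two sides of the step in energy?

A: The step comes out with a reaction energy of -12.0 kcal/mol from one end of the path to the other, where the products stay together as one complex.

B: What do the bonds look like at the saddle point?

A: The bond orders are Wiberg's, taken from GFN2-xTB. Around the carbonyl carbon, the saddle point has O8-C7 with a bond order of 0.40 at the saddle point and C7-N9 with a bond order of 0.76. Around the proton, it has H8-O2 with a bond order of 0.45 and O8-H8 with a bond order of 0.37. On the carboxylate, the same structure has C4-O2 with a bond order of 1.30.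

B: And the distances around C7?

A: For the bond to the ring nitrogen, the optimised structures have C7-N9 at 1.47 Å at the reactant end of the path and a C7-N9 distance of 1.57 Å at the saddle. For the bond to the alcohol oxygen, they have an O8-C7 length of 1.88 Å at the transition state and an O8-C7 distance of 1.37 Å at the product end of the path.

B: Now H8, on the side of O2.

A: The computed saddle point has H8-O2 measuring 1.19 Å at the transition state, and the product has H8-O2 measuring 0.98 Å at the path's product end. The blind guess of 1.14 Å for H8-O2 at the transition state proved 0.05 Å too short.

B: And on the side of O8?

A: The reactant has O8-H8 of length 0.99 Å at the path's reactant end, and the saddle point has O8-H8 at 1.24 Å at the transition state. The guess of 1.30 Å for O8-H8 proved 0.06 Å too long. Zero-point energy is left out of the electronic energies, while a hydrogen moves in this step. The path ends with the pyridine off the carbon, and a shallow adduct in between cannot be ruled out at the reference level.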